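`O=[C:6]1[CH2:8][C@@:1](c2cc(F)cc(F)c2)(C(F)(F)F)[O:9]1`

C1 carries a trifluoromethyl group and a phenyl ring with a fluorine at each meta position, and its other two bonds run to C8 and O9. C8 is a methylene carbon with two hydrogens, and its second carbon neighbour is C6. C6 is a carbonyl carbon, and O9 is the oxygen that links it to C1. The step as drawn is `O=[C:6]1[CH2:8][C@@:1](c2cc(F)cc(F)c2)(C(F)(F)F)[O:9]1>>O=[C:6]=[O:9].Fc1cc(F)cc([C:1](C(F)(F)F)=[CH2:8])c1`. As drawn, from left to right, this step is a loss of carbon dioxide from a beta-lactone ([2+2] cycloreversion to an alkene).

On the left stands one molecule, `O=[C:6]1[CH2:8][C@@:1](c2cc(F)cc(F)c2)(C(F)(F)F)[O:9]1`, with a four-membered ring made up of C1, C8, C6 and O9. C6 bears the carbonyl oxygen outside the ring and is singly bonded to O9, an ester link held inside the ring. C1 has four different partners, and the drawing gives it a fixed configuration. On the right stand two molecules. One is carbon dioxide, `O=[C:6]=[O:9]`, in which C6 carries O9 and the carbonyl oxygen, each by a double bond. The other is the alkene `Fc1cc(F)cc([C:1](C(F)(F)F)=[CH2:8])c1`, with C1 and C8 at the two ends of its double bond and C8 as a methylene end. Two ring bonds break: C8-C6, between the methylene carbon and the carbonyl carbon, and C1-O9, between the ring oxygen and the carbon bearing the trifluoromethyl group. C8-C1, a single bond in the ring, rises to a double bond. O9-C6, also a single bond in the ring, rises to a double bond. On the product side C1 has three partners, and the alkene has no stereocentre.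

Each reaction energy is taken between the separate, relaxed molecules of the two sides; the comparison is of electronic energies in the gas phase; one set of geometries, optimised at B3LYP-D3(BJ)/def2-SVP, serves both levels. The reaction energy of this step is -14.8 kcal/mol at B3LYP/def2-SVP, -10.6 kcal/mol at B3LYP-D3(BJ)/def2-SVP: a shift of +4.2 kcal/mol. Among the 172 steps counted for this class, the median shift is +4.2 kcal/mol, with eight of ten between +3.4 kcal/mol and +4.8 kcal/mol; among those counted, this step lies inside that span. On a further step of the class, the class's rule gives that step's reaction energy at B3LYP-D3(BJ)/def2-SVP as the one at B3LYP/def2-SVP plus 4.2 kcal/mol, give or take 0.8 kcal/mol, as far as that span reaches from the median; such a margin covers the move from one level to the other and says nothing of the error left at the second. Worked on this step, -14.8 kcal/mol plus 4.2 kcal/mol makes -10.6 kcal/mol: the value at B3LYP-D3(BJ)/def2-SVP, to the tenth.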